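`C/[CH:6]=[C:3](/O)[C:1](O)(O)[CH:9]=O`

The bonds of this step change in a ring of four atoms at the saddle point, C1, C3, C6 and C9, and the reaction as drawn is `C/[CH:6]=[C:3](/O)[C:1](O)(O)[CH:9]=O>>C[C@H:6]([CH:9]=O)[C:3](O)=[C:1](O)O`. Sorted by what happens to the bonds, this step stands with steps that start from one molecule, from two public data sets, recomputed at one level, in which likewise a carbon-carbon bond forms, a carbon-carbon bond breaks, a carbon-carbon single bond becomes a double bond and a carbon-carbon double bond becomes a single bond. In the steps of one class the same bonds change and the same ones share an atom; the members have at most 10 non-hydrogen atoms. The reactant `C/[CH:6]=[C:3](/O)[C:1](O)(O)[CH:9]=O` is an open chain of five carbons with a methyl group at one end and an aldehyde group at the other. C6 carries that methyl group and one hydrogen, and a double bond joins it to C3, which carries a hydroxyl group: this part of the chain is an enol. C1 is the next carbon along the chain; it bears two hydroxyl groups and is bonded to C9, the aldehyde carbon, which carries one hydrogen and a doubly bonded oxygen. C9 and C6 are three bonds apart, linked through C1 and C3. In the step, the new bond C9-C6 forms and C1-C9 breaks. C1-C3 rises to a double bond, and C3-C6 drops to a single bond. The product `C[C@H:6]([CH:9]=O)[C:3](O)=[C:1](O)O` is a branched aldehyde: C6 now bears the aldehyde group beside its methyl group, its hydrogen and C3, and is a stereocentre as drawn, while the new double bond between C3 and C1 carries three hydroxyl groups, one on C3 and two on C1. Both barriers count from the minimum at the reactant end of the path, at B3LYP-D3(BJ)/def2-SVP in the gas phase, with geometries and harmonic frequencies of that level; in this class one molecule passes through the saddle point. At absolute zero the vibrations still hold energy, the zero-point energy; its change up to the saddle point corrects the electronic barrier. This step's barrier goes from 46.4 kcal/mol in electronic energy to 45.6 kcal/mol with zero-point energy: by -0.8 kcal/mol. 812 of this class's steps give a median correction of -2.6 kcal/mol; their middle four fifths span -3.5 kcal/mol to -1.4 kcal/mol; the step told here lies over that range. With 2.6 kcal/mol taken off, the electronic barrier met the barrier with zero-point energy within 1.2 kcal/mol in at least four of five counted steps; the same serves for a further step of the class. 46.4 kcal/mol less 2.6 kcal/mol leaves 43.8 kcal/mol; computed: 45.6 kcal/mol; the gap, 1.8 kcal/mol, lies outside the margin.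

How often such an estimate holds was counted on some computed cases of the class; for further cases it may hold less often.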